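Let us begin with what the forecaster has in front of it: the structures, the bonds that change, the level, the medium and the question asked. It sees no number of the calculation, no energy, no length and no charge. We put the same drawing on the board. The step as drawn is `CC[C:9]#[N+:3][CH2-:7].CCC(=O)/[CH:8]=[CH:4]\C>>CCC(=O)[C@H:8]1[C:9](CC)=[N:3][CH2:7][C@H:4]1C`.

As drawn, from left to right, this step is a 1,3-dipolar cycloaddition of a nitrile ylide to an alkene.

Partner A is `[CH2-:7][N+:3]#[C:9]CC`, which bears N3, C7 and C9, and partner B is `C/[CH:4]=[CH:8]\C(=O)CC`, which bears C4 and C8.

Let us walk along the drawing. In partner A, C7 is a methylene end with the formal negative charge, N3 carries the formal positive charge, and C9 bears an ethyl group. In partner B, C8 bears the carbonyl group and C4 bears a methyl group. Two bonds form, C9-C8 and C7-C4. C8-C4 drops to a single bond, and C9-N3 drops from a triple to a double bond. We can count the ring of the product on the board: it is five-membered, with one nitrogen and one carbon-nitrogen double bond.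

Now for the forecaster's line of thought. The forecaster reasoned that C7 would be the most electron-rich end of a nucleophilic dipole. The forecaster judged that the carbonyl group on C8 would make C4 the electrophilic end of an electron-poor double bond. The push of C7 onto C4 should therefore lead, and C9-C8 should trail it. The forecaster expected C7-C4 to be the shorter of the two new bonds at the transition state, with C9-C8 noticeably longer. The forecaster reasoned that a highly reactive dipole and a small frontier orbital gap would keep the barrier low. It expected an early transition state, with C8-C4 still largely double and both new bonds long.

Now we turn to the calculation and take one question at a time. What follows is electronic energy at ωB97M-V/def2-TZVP on geometries from B3LYP-D3(BJ)/def2-SVP in the gas phase, with each barrier counted from the complex of the two partners, wherever nothing else is named. We start with the shape of the path. The path runs in one stage.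

How high is the pass? For the climb to the transition state, the calculation gives a 7.5 kcal/mol barrier above the complex of the two partners, in electronic energy at ωB97M-V/def2-TZVP//B3LYP-D3(BJ)/def2-SVP in the gas phase. The blind forecast of 8.0 kcal/mol for the barrier in electronic energy above the complex of the two partners at ωB97M-V/def2-TZVP//B3LYP-D3(BJ)/def2-SVP in the gas phase came out 0.5 kcal/mol too high, which counts as a hit.

Next we ask what each partner pays to reach that geometry. The electronic distortion energy of partner B at B3LYP-D3(BJ)/def2-SVP in the gas phase, 4.2 kcal/mol, is smaller than that of partner A, 10.0 kcal/mol. In those shapes the two partners show an electronic interaction energy of -16.1 kcal/mol between the two distorted partners at the transition state at B3LYP-D3(BJ)/def2-SVP in the gas phase. Looking past the pass to the far end of the path, we come to a -69.9 kcal/mol reaction energy between the minima at the two ends of the path, in electronic energy at ωB97M-V/def2-TZVP//B3LYP-D3(BJ)/def2-SVP in the gas phase.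

Let us now draw the saddle point itself. The calculation's transition state is s-cis: the carbonyl group on C8 has its oxygen on the same side of its bond to C8 as the double bond C8-C4. We take the two new bonds one at a time. The optimised structure has C9-C8 at 2.55 Å at the transition state. The forecast of 2.80 Å for C9-C8 came out 0.25 Å too long. The second new bond stands with C7-C4 at 2.40 Å. The forecast of 2.25 Å for C7-C4 came out 0.15 Å too short, which counts as a hit. For scale, we write beside them the finished ring, with C9-C8 at 1.53 Å at the product end of the path and C7-C4 at 1.55 Å.

Lengths are one measure, and electrons give us another. By bond order is meant the Wiberg bond order in the IAO basis, by charge the IAO charge, at B3LYP-D3(BJ)/def2-SVP. Between the partners, partner A has given up 0.19 e of charge at the transition state, and partner B has taken up 0.19 e of charge at the transition state.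

What do the bonds themselves look like at the saddle point? The two new ones show a bond order of 0.16 for C9-C8 at the transition state and a bond order of 0.27 for C7-C4. The two bonds already present in the partners show a bond order of 1.59 for C8-C4 and a bond order of 1.41 for C7-N3. Measured along the whole path, C9-C8 stands at 16% of its change in bond order, and C7-C4 stands at 27% of its change in bond order. On average the two forming bonds stand at 22% of their change in bond order. As for the place of the saddle point along the path, the blind forecast that the transition state would be early holds: the transition state is early.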